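`Brc1ccc([C:1](=[CH2:2])/[CH:9]=[CH:3]\[CH:11]=[CH:10]/[CH3:4])cc1`

Read from left to right, the reaction has a para-bromophenyl ring on C1 and a methyl group, C4, at the other end of the carbon chain: `Brc1ccc([C:1](=[CH2:2])/[CH:9]=[CH:3]\[CH:11]=[CH:10]/[CH3:4])cc1>>Brc1ccc(/[C:1]([CH3:2])=[CH:9]/[CH:3]=[CH:11]\[CH:10]=[CH2:4])cc1`. As drawn, from left to right, this step is a [1,7]-sigmatropic hydrogen shift.

The reactant, `[CH2:2]=[C:1](/[CH:9]=[CH:3]\[CH:11]=[CH:10]/[CH3:4])c1ccc(Br)cc1`, is an open-chain triene with one aryl substituent. Its seven chain carbons run in the order C2, C1, C9, C3, C11, C10, C4, and double and single bonds alternate along them: C1-C2, C3-C9 and C10-C11 are drawn double, while C1-C9, C3-C11 and C4-C10 are drawn single. C2 is a methylene end carrying two hydrogens. Its neighbour C1 carries no hydrogen and bears the aryl ring, with the bromine para to C1. The four inner carbons C9, C3, C11 and C10 each carry one hydrogen and no other substituent. The methyl carbon C4 carries three hydrogens, and one of these, H4, is the atom that changes its partner.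

The C4-H4 bond breaks and the C2-H4 bond forms, joining the two ends of the chain through that one hydrogen. Along the chain, C1-C2 drops to a single bond, C3-C9 drops to a single bond and C10-C11 drops to a single bond. In the same step, C1-C9, C3-C11 and C4-C10 each rise to a double bond. The product, `[CH2:4]=[CH:10]/[CH:11]=[CH:3]\[CH:9]=[C:1](/[CH3:2])c1ccc(Br)cc1`, is again a triene: C2 is now a methyl group on C1, which still bears the aryl ring, and C4 is now a methylene end with two hydrogens.

Gas phase, electronic energies, barriers from the reactant at its lowest located minimum; the geometries come from B3LYP-D3(BJ)/def2-SVP. Between M06-2X/def2-TZVP and ωB97M-V/def2-TZVP this step's barrier moves by +1.9 kcal/mol: from 23.6 kcal/mol to 25.5 kcal/mol. For that change the class's median is +1.3 kcal/mol over 210 steps computed alike; eight of ten lie between +0.7 kcal/mol and +1.8 kcal/mol; this step lies over the upper end of that span. In eight of ten or more of these steps the class's median, added to the barrier at M06-2X/def2-TZVP, gave the barrier at ωB97M-V/def2-TZVP to within 0.6 kcal/mol: on a next step of the class computed alike allow for that much. For this step too the sum came within the allowance: 24.9 kcal/mol, 0.6 kcal/mol from its barrier at ωB97M-V/def2-TZVP; that allowance is the span's longer side: a step can lie beyond the nearer end of the span and within the allowance; taken as it is, the barrier at M06-2X/def2-TZVP misses that at ωB97M-V/def2-TZVP by 1.9 kcal/mol; this step is one of the 210 steps counted.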